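As drawn, the reactant `C/[CH:11]=[CH:1]/[CH2:8][O:10][c:4]1[cH:13][cH:12][c:3](CO)[cH:7][cH:5]1` is an aryl ether. O10 links the ring carbon C4 to the methylene carbon C8, and C8 is joined to the double bond C1-C11, whose outer end C11 bears a methyl group. In the six-membered carbon ring, C13 and C5 are the neighbours of C4, each with a hydrogen, and C3, opposite C4, carries the hydroxymethyl group. The product `C[C@H:11]([CH:1]=[CH2:8])[C@H:13]1[C:4](=[O:10])[CH:5]=[CH:7][C:3](CO)=[CH:12]1` has a ketone at C4 and a new stereocentre at C13, which is bonded to C11, itself a stereocentre.

From the two drawings the changes can be read directly. C13-C11 forms and O10-C8 breaks. C4-O10 rises to a double bond, and so does C8-C1, while C1-C11 drops to a single bond. The ring is redrawn as a cyclohexadienone, with double bonds at C12-C3 and C7-C5. At the saddle point six of the labelled atoms, C13, C4, O10, C8, C1 and C11, form a ring in a chair shape, and bonds that change also lie outside that ring, among the remaining ring carbons.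

The saddle point and the minima on both sides were optimised at B3LYP-D3(BJ)/def2-SVP; every other level enters as a single point on those structures. How high is the barrier of this step, and by how much does the number differ when the level is exchanged? A convention comes before any number: energies are given in electronic energy at B3LYP-D3(BJ)/def2-SVP in the gas phase, unless something else is named, and a barrier is counted from the reactant at its lowest located minimum.

The shifts are taken with the closest relative of the geometry's own level at the head of the list. For this saddle point, in electronic energy in the gas phase, the change from B3LYP-D3(BJ)/def2-SVP to B3LYP/def2-SVP//B3LYP-D3(BJ)/def2-SVP raises the barrier, counted from the reactant at its lowest located minimum, by 4.6 kcal/mol. With the second level, in electronic energy in the gas phase, the change from B3LYP-D3(BJ)/def2-SVP to PBE0-D3(BJ)/def2-SVP//B3LYP-D3(BJ)/def2-SVP raises the barrier, counted from the reactant at its lowest located minimum, by 3.7 kcal/mol. With the third, in electronic energy in the gas phase, the change from B3LYP-D3(BJ)/def2-SVP to M06-2X/6-311+G(d,p)//B3LYP-D3(BJ)/def2-SVP raises the barrier, counted from the reactant at its lowest located minimum, by 5.4 kcal/mol. With the fourth, in electronic energy in the gas phase, the change from B3LYP-D3(BJ)/def2-SVP to ωB97M-V/def2-TZVP//B3LYP-D3(BJ)/def2-SVP raises the barrier, counted from the reactant at its lowest located minimum, by 5.7 kcal/mol.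

The barriers themselves come next in the same order. At the geometry's own level the calculation finds a 34.1 kcal/mol barrier in electronic energy above the reactant at its lowest located minimum at B3LYP-D3(BJ)/def2-SVP in the gas phase. The first single point yields a 38.7 kcal/mol barrier in electronic energy above the reactant at its lowest located minimum at B3LYP/def2-SVP//B3LYP-D3(BJ)/def2-SVP in the gas phase. Next stands a 37.9 kcal/mol barrier in electronic energy above the reactant at its lowest located minimum at PBE0-D3(BJ)/def2-SVP//B3LYP-D3(BJ)/def2-SVP in the gas phase. The third single point has a 39.6 kcal/mol barrier in electronic energy above the reactant at its lowest located minimum at M06-2X/6-311+G(d,p)//B3LYP-D3(BJ)/def2-SVP in the gas phase. The list closes with a 39.8 kcal/mol barrier in electronic energy above the reactant at its lowest located minimum at ωB97M-V/def2-TZVP//B3LYP-D3(BJ)/def2-SVP in the gas phase.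

Where does the dienone lie relative to the ether? The optimised minima give a reaction energy in electronic energy between the separate, relaxed molecules of the two sides at B3LYP-D3(BJ)/def2-SVP in the gas phase that comes to 12.8 kcal/mol. The single points yield, in turn, a reaction energy in electronic energy between the separate, relaxed molecules of the two sides at B3LYP/def2-SVP//B3LYP-D3(BJ)/def2-SVP in the gas phase that comes to 16.7 kcal/mol. For the next level the result is a reaction energy in electronic energy between the separate, relaxed molecules of the two sides at PBE0-D3(BJ)/def2-SVP//B3LYP-D3(BJ)/def2-SVP in the gas phase that comes to 13.2 kcal/mol. Then comes a reaction energy in electronic energy between the separate, relaxed molecules of the two sides at M06-2X/6-311+G(d,p)//B3LYP-D3(BJ)/def2-SVP in the gas phase that comes to 11.5 kcal/mol. The remaining entry is a reaction energy in electronic energy between the separate, relaxed molecules of the two sides at ωB97M-V/def2-TZVP//B3LYP-D3(BJ)/def2-SVP in the gas phase that comes to 10.1 kcal/mol.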